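`COC(=O)C[C:4](C)(C)[C:3](=[O:6])[N-:9][Br:1]`

A: The bonds that have to be made and broken are these: C4-N9 forms, while C4-C3 and N9-Br1 break, in `COC(=O)C[C:4](C)(C)[C:3](=[O:6])[N-:9][Br:1]>>COC(=O)C[C:4](C)(C)[N:9]=[C:3]=[O:6].[Br-:1]`. The step drawn here, read from left to right, is a Hofmann rearrangement of an N-haloamide anion to an isocyanate and a halide ion.

B: Walk me through the reactant. What sits on each of the reacting atoms?

A: C4 carries two methyl groups, a methylene bearing the ester group, and C3. C3 is double-bonded to O6 and single-bonded to N9. N9 carries Br1 and the negative charge.

B: So C4 trades C3 for N9 as its partner, and bromine departs as the bromide ion. What of C3 itself?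

A: C3-N9 rises to a double bond. In the drawn product, C3 stands between N9 and O6.

B: N9 is where two of the changes meet: C4-N9 forms there and N9-Br1 breaks. C4 stands in two of them as well: C4-C3 breaks and C4-N9 forms. Which calculation are we reading?

A: Here the level is B3LYP-D3(BJ)/ma-def2-SVP (with p functions on hydrogen) in a conductor-like polarizable continuum model of water, energies are told in electronic energy and a barrier is measured from the minimum at the reactant end of the path, save where something else is named; the geometries were optimised in that medium too. Bond orders are Wiberg bond orders in the IAO basis.

B: Where does the transition state lie?

A: The transition state is reached at 35% of the stretch of the path in which the bonds change.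

B: How do C4, C3, N9 and Br1 stand at that place?

A: At 35% of the stretch of the path in which the bonds change, the electronic energy at B3LYP-D3(BJ)/ma-def2-SVP (with p functions on hydrogen) in a conductor-like polarizable continuum model of water is 14.8 kcal/mol above the minimum at the reactant end of the path, with C4-N9 at 2.22 Å (bond order 0.21), C4-C3 at 1.84 Å (0.49), N9-Br1 at 2.52 Å (0.34).

B: Which has come further there, C4-C3 or C4-N9?

A: At the transition state, C4-C3 is further along than C4-N9.

B: And N9-Br1 against C4-N9?

A: At the transition state, C4-N9 is less advanced than N9-Br1.

B: How high is the climb to the transition state?

A: The climb comes out as a 14.8 kcal/mol barrier at B3LYP-D3(BJ)/ma-def2-SVP (with p functions on hydrogen) in a conductor-like polarizable continuum model of water, in electronic energy, above the minimum at the reactant end of the path. Beside it stands a 20.0 kcal/mol barrier at ωB97M-V/def2-TZVP//B3LYP-D3(BJ)/ma-def2-SVP (with p functions on hydrogen) in a conductor-like polarizable continuum model of water, in electronic energy, above the minimum at the reactant end of the path.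

B: How far have the forming and breaking bonds come at that height?

A: Early or late is judged here by the bond orders: on average the three forming and breaking bonds have come 43% of their way at the transition state (early under 40%, late over 60%), which makes it central; the place on the way, in per cent of the stretch, is a second measure.

B: Do C4-N9 and N9-Br1 change together or one after the other?

A: Along the path N9-Br1 changes before C4-N9. Along the path the bonds change in one stage.

B: Where do C4, C3, N9 and Br1 stand further along the path?

A: At 99% of the stretch of the path in which the bonds change, the electronic energy at B3LYP-D3(BJ)/ma-def2-SVP (with p functions on hydrogen) in a conductor-like polarizable continuum model of water is 28.6 kcal/mol below the minimum at the reactant end of the path, with C4-N9 at 1.53 Å (bond order 0.84), C4-C3 at 2.22 Å (0.04), N9-Br1 at 3.21 Å (0.01). At 99% of that stretch the path is not yet at its end: the energy there lies 17.8 kcal/mol above the minimum at the product end of the path. The step has a reaction energy of -46.4 kcal/mol at B3LYP-D3(BJ)/ma-def2-SVP (with p functions on hydrogen) in a conductor-like polarizable continuum model of water, in electronic energy, between the minima at the two ends of the path.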